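`C[Si](C)(C)O[CH2:3][C:5](=O)[N:6]=[N+:9]=[N-:8]>>C[Si](C)(C)O[CH2:3][N:6]=[C:5]=O.[N:9]#[N:8]`

`CC(=O)OC[CH2:3][C:5](=O)[N:6]=[N+:9]=[N-:8]>>CC(=O)OC[CH2:3][N:6]=[C:5]=O.[N:9]#[N:8]`

The two reactions drawn here belong to one class: read from left to right, each is a Curtius rearrangement.

The single change between the two structures is the group on C3: the trimethylsiloxy member carries a trimethylsiloxy group there, and the acetoxymethyl member carries an acetoxymethyl group. Each reactant is an acyl azide. C3 is a methylene carbon bonded to the carbonyl carbon C5, and C5 bears the azide chain N6, N9, N8, with N6 bonded to C5 and N8 at the open end. In the trimethylsiloxy member, an oxygen links C3 to a silicon that carries three methyl groups. In the acetoxymethyl member, C3 is bonded to a further methylene carbon, which holds the ester oxygen of an acetate. In both reactions the C3-N6 bond forms, and the C3-C5 and N6-N9 bonds break. C5-N6 rises to a double bond, and N8-N9 to a triple bond. The changed group sits directly on C3, an atom that gains one bond and loses another, and it stays bonded to C3 from reactant to product. The products of each reaction are dinitrogen, made up of N9 and N8, and an isocyanate, in which C3 is bonded to N6, N6 is double-bonded to C5, and C5 is double-bonded to its oxygen.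

Which barrier is the lower is said only for gaps over 1.0 kcal/mol; both members' barriers are counted from the reactant at its lowest located minimum; every barrier below is an electronic energy in the gas phase; one set of geometries, from B3LYP-D3(BJ)/def2-SVP, serves both levels.

At B3LYP-D3(BJ)/def2-SVP, the trimethylsiloxy member has a barrier of 33.6 kcal/mol and the acetoxymethyl member one of 36.1 kcal/mol; the trimethylsiloxy member's is the lower by 2.5 kcal/mol.

The trimethylsiloxy member comes to a barrier of 28.8 kcal/mol at B3LYP-D3(BJ)/def2-TZVP, the acetoxymethyl member to one of 31.0 kcal/mol; the trimethylsiloxy member's is the lower by 2.2 kcal/mol.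

The trimethylsiloxy member's barrier moves by -4.8 kcal/mol from B3LYP-D3(BJ)/def2-SVP to B3LYP-D3(BJ)/def2-TZVP, the acetoxymethyl member's by -5.1 kcal/mol; the acetoxymethyl member's barrier less the trimethylsiloxy member's makes a gap of +2.5 kcal/mol before the change and of +2.2 kcal/mol after, a move of 0.3 kcal/mol.

Across 238 counted pairs of 183 reactions in this class, by size, the median move is 5.8 kcal/mol for a barrier and 0.2 kcal/mol for a gap, and eight gaps of ten move by 0.6 kcal/mol or less; of the 100 pairs whose gap is called at B3LYP-D3(BJ)/def2-SVP, the order at B3LYP-D3(BJ)/def2-TZVP is the same in 85, the reverse in none and too close to call in 15; the class's count takes in this pair too.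

As for a further pair of this class, the gap at B3LYP-D3(BJ)/def2-TZVP is usually found within 0.6 kcal/mol of the gap at B3LYP-D3(BJ)/def2-SVP; the barriers themselves move at least twice as far: 5.8 kcal/mol in the median against 0.2 kcal/mol; these numbers are on the change of level alone, not on how true either level is.

Worked on this pair: a move of 0.3 kcal/mol, within the allowance of 0.6 kcal/mol; the trimethylsiloxy member has the lower barrier at B3LYP-D3(BJ)/def2-SVP and at B3LYP-D3(BJ)/def2-TZVP alike: the order holds.

How often such an estimate holds was counted on some computed cases of the class; for further cases it may hold less often.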